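`c1ccc([CH:7]=[N+:1]=[N-:4])cc1.C/[CH:5]=[CH:8]/C=O`

Two bonds have to be made: C7-C5 forms between the benzylic carbon of `c1ccc([CH:7]=[N+:1]=[N-:4])cc1` and the methyl-bearing alkene carbon of `C/[CH:5]=[CH:8]/C=O`, and N4-C8 forms between the terminal nitrogen and the alkene carbon that carries the aldehyde group. No bond of either molecule is broken outright. In the drawn structures C7-N1 drops to a single bond and C5-C8 drops to a single bond, while N1 and N4 stay joined by a double bond in the product `C[C@H:5]1[C@@H:7](c2ccccc2)[N:1]=[N:4][C@@H:8]1C=O`. The product therefore holds a ring of five atoms, with phenyl, methyl and aldehyde groups on its three carbon atoms. At the transition state the reacting atoms C7, N1, N4, C8 and C5 form a ring of five atoms, and the aldehyde carbonyl group is s-cis to the reacting C5-C8 double bond. How high does this saddle point lie above the two starting molecules? Does one number answer that, or does the answer depend on how the energy is evaluated? A convention is needed before any value can be quoted: what follows is electronic energy at ωB97M-V/def2-TZVP on geometries from B3LYP-D3(BJ)/def2-SVP in the gas phase wherever nothing else is named, with each barrier counted from the separated molecules. Under this convention the cycloaddition has a barrier in electronic energy above the separated molecules at ωB97M-V/def2-TZVP//B3LYP-D3(BJ)/def2-SVP in the gas phase that comes to 11.7 kcal/mol. What do other levels give for the very same structures? Kept side by side, on the geometries optimised at B3LYP-D3(BJ)/def2-SVP, the saddle point's and those of the minima on both sides, the barrier in electronic energy above the separated molecules in the gas phase comes to 7.9 kcal/mol at B3LYP-D3(BJ)/def2-SVP, 13.5 kcal/mol at M06-2X/def2-TZVP, 10.5 kcal/mol at ωB97X-D/def2-SVP and 11.7 kcal/mol at ωB97M-V/def2-TZVP. Each of these values can also be stated as a shift against the level that supplied the geometries. For one of the functionals, set against B3LYP-D3(BJ)/def2-SVP, M06-2X/def2-TZVP//B3LYP-D3(BJ)/def2-SVP raises the barrier, counted from the separated molecules, by 5.7 kcal/mol, both in electronic energy in the gas phase. For another, set against B3LYP-D3(BJ)/def2-SVP, ωB97X-D/def2-SVP//B3LYP-D3(BJ)/def2-SVP raises the barrier, counted from the separated molecules, by 2.6 kcal/mol, both in electronic energy in the gas phase. What does a surrounding medium do to the same saddle point? With the first continuum, going from the gas phase to a conductor-like polarizable continuum model of toluene at B3LYP-D3(BJ)/def2-SVP, in electronic energy, moves the barrier, counted from the separated molecules, by 0.9 kcal/mol, which counts as about the same. With the second, going from the gas phase to a conductor-like polarizable continuum model of acetonitrile at B3LYP-D3(BJ)/def2-SVP, in electronic energy, raises the barrier, counted from the separated molecules, by 1.8 kcal/mol.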